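`CC(=O)[N-:8][N+:6](C)=[CH2:1].FC(F)(F)[C:4]#[CH:7]`

C1-C7 and N8-C4 are the two bonds to make in `CC(=O)[N-:8][N+:6](C)=[CH2:1].FC(F)(F)[C:4]#[CH:7]>>CC(=O)[N:8]1[N:6](C)[CH2:1][CH:7]=[C:4]1C(F)(F)F`, and no bond has to be broken outright. C1-N6 drops to a single bond, and C7-C4 drops to a double bond.

Start with the molecule on the left, `[CH2:1]=[N+:6](C)[N-:8]C(C)=O`. Read along its chain: an acetyl group stands on N8, and N8 carries a formal negative charge and is joined to N6. N6 carries a formal positive charge and a methyl group, and it is double-bonded to the methylene carbon C1. That gives three atoms in a row, N8, N6 and C1, and the two ends of this unit, N8 and C1, are the atoms that take up new bonds.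

The other molecule, `[CH:7]#[C:4]C(F)(F)F`, brings two carbons joined by a triple bond. C4 bears the trifluoromethyl group and C7 bears the hydrogen. The drawn product, `CC(=O)[N:8]1[C:4](C(F)(F)F)=[CH:7][CH2:1][N:6]1C`, says which end meets which: the methylene carbon C1 is joined to the hydrogen-bearing C7, and N8 is joined to C4, the carbon with the trifluoromethyl group. Walk round the product from N8 through N6, C1, C7 and C4 and back to N8, and you have a ring of five atoms as drawn. The ring double bond lies between C7 and C4, and C1 now carries single bonds alone, to N6, to C7 and to its two hydrogens. N8 keeps its acetyl group, N6 keeps its methyl group, and the formal charges on N8 and N6 are gone in the product.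

How high is the barrier to this ring closure?

Energies are electronic, at B3LYP-D3(BJ)/def2-SVP; the barrier is counted from the complex of the two partners; each number in a solvent rests on single points at the gas-phase geometries and is set against the gas phase; 0.5 kcal/mol or less counts as about the same. The calculation arrives at a barrier of 6.5 kcal/mol in the gas phase. For acetonitrile, the conductor-like model raises the barrier by 2.1 kcal/mol; SMD raises it by 1.7 kcal/mol. For toluene, the conductor-like model raises the barrier by 1.1 kcal/mol; SMD raises it by 0.5 kcal/mol: the second counts as about the same as in the gas phase. Of the two solvents in the conductor-like model, acetonitrile gives the higher barrier, by 1.0 kcal/mol. By charge is meant the IAO charge. The labelled atoms are the methylene carbon C1, the nitrogens N6 and N8 of the three-atom unit, and the carbons C4 and C7 of the triple bond; at them C1-C7 and N8-C4 form, C1-N6 drops to a single bond and C7-C4 drops to a double bond. At the transition state the labelled atoms bear about as much charge, signs aside, as at the reactant end of the path. In every 100 steps computed alike whose labelled atoms bear about as much charge, signs aside, at the transition state, acetonitrile in the conductor-like model lowers the barrier in 51, raises it in 16 and leaves it about the same in 33: this step belongs to the 16 with the higher barrier; in SMD acetonitrile raises this step's barrier.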